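Read the groups at the reacting atoms straight off the drawing: `O=[C:4]=[N:2]CO.C[CH:1]=O>>C[C:1](=O)[C:4](=O)[NH:2]CO`. A carbon-carbon bond forms, a hydrogen-nitrogen bond forms, a carbon-hydrogen bond breaks and a carbon-nitrogen double bond becomes a single bond: this pattern the step shares with the other members of its class, steps that start from two molecules, all from a public data set, all recomputed alike. Of a structure only the changing bonds, and which of them have an atom in common, decide on membership; 10 non-hydrogen atoms is the largest member's size. The first partner, `O=[C:4]=[N:2]CO`, is an isocyanate. Its carbon C4 stands between two double bonds, one to an oxygen and one to N2, and it carries no hydrogen. N2 bears a hydroxymethyl group and likewise has no hydrogen of its own. The second partner, `C[CH:1]=O`, is acetaldehyde. Its carbonyl carbon C1 carries a methyl group, a doubly bonded oxygen and the aldehyde hydrogen H1. That hydrogen is the one that changes partners, from carbon to nitrogen. Two bonds form and one breaks: C4-C1 forms, N2-H1 forms, and C1-H1 breaks. N2-C4 drops to a single bond. At the saddle point the reacting atoms C1, H1, N2 and C4 make a ring of four atoms. The product, `C[C:1](=O)[C:4](=O)[NH:2]CO`, is an amide with a ketone group attached directly to its carbonyl carbon. C1 is now a ketone carbon bearing the methyl group and C4, while N2 is an amide nitrogen bearing the former H1 and the hydroxymethyl group. The geometries come from B3LYP-D3(BJ)/def2-SVP; the barriers, electronic energies in the gas phase, count from the separated molecules. From B3LYP/def2-SVP to B3LYP-D3(BJ)/def2-SVP this step's barrier goes from 69.4 kcal/mol to 65.7 kcal/mol: by -3.7 kcal/mol. The class's own record, 76 steps computed alike: a median move of -4.4 kcal/mol, eight of ten from -6.0 kcal/mol to -3.3 kcal/mol: this step lies inside that span. Take the barrier at B3LYP/def2-SVP of a next step computed alike and add the median of its class; the barrier at B3LYP-D3(BJ)/def2-SVP should lie within 1.6 kcal/mol of that: in the class itself that held for eight of ten or more of the steps. This step's own barriers, 69.4 kcal/mol at B3LYP/def2-SVP and 65.7 kcal/mol at B3LYP-D3(BJ)/def2-SVP, differ by 3.7 kcal/mol; with the median added the sum reads 65.0 kcal/mol and misses by 0.7 kcal/mol: within the allowance. This step is itself among the 76 steps counted.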